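The question: how does the ring `O=[S:1]1(=O)[CH2:9][CH:7]=[CH:5][C@H:2]1Cl` come apart into sulfur dioxide `O=S=O` and the diene `C=C/C=C/Cl`, and what does the path of this step look like?

The reactant is a five-membered ring of four carbons and one sulfur. S1 carries two doubly bonded oxygens and is joined to the ring carbons C2 and C9. C2 bears a chlorine and a hydrogen, and its other ring neighbour is C5. C9 is a methylene group, and its other ring neighbour is C7. C5 and C7 are linked by the one carbon-carbon double bond of the ring, and each of them carries one hydrogen. The whole reaction, with its labels, is `O=[S:1]1(=O)[CH2:9][CH:7]=[CH:5][C@H:2]1Cl>>O=[S:1]=O.Cl/[CH:2]=[CH:5]/[CH:7]=[CH2:9]`.

Comparing the two sides of the reaction gives the bonds in play. S1 leaves with both of its oxygens, and two bonds break, C2-S1 and C9-S1. C5-C2 rises to a double bond, and so does C9-C7, while C7-C5 drops to a single bond. The four carbons stay in one open chain, with the chlorine on C2 at one end and a methylene end at C9. The chlorine and the hydrogens stay on the carbons that carry them in the ring.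

Three things are open. Where on the path does the transition state lie? Do C2-S1 and C9-S1 change together or one after the other? How high is the barrier?

For the path that comes next, energies are given in electronic energy at B3LYP-D3(BJ)/def2-SVP in the gas phase, unless something else is named, and a barrier is counted from the minimum at the reactant end of the path. For the two bonds to sulfur, bond orders are Wiberg bond orders in the IAO basis and charges are IAO charges.

Starting from the reactant end, the atoms to watch are C2 and C9 in relation to S1, and a point on the climb places them: at 24% of the stretch of the path in which the bonds change the electronic energy at B3LYP-D3(BJ)/def2-SVP in the gas phase is 8.8 kcal/mol above the minimum at the reactant end of the path, with C9-S1 at 1.88 Å (bond order 0.70), C2-S1 at 2.03 Å (0.57).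

The next place to look is the top of the path. The transition state lies at 56% of the stretch of the path in which the bonds change, and judged by how far the bond changes have come, the transition state is central. The same two bonds to sulfur are in view at this saddle point, where the calculation has at 56% of the stretch of the path in which the bonds change the electronic energy at B3LYP-D3(BJ)/def2-SVP in the gas phase is 16.6 kcal/mol above the minimum at the reactant end of the path, with C9-S1 at 2.16 Å (bond order 0.44), C2-S1 at 2.42 Å (0.29).

That leaves the sequence of the two bonds to sulfur. C2-S1 reaches half of its change at 50% of the stretch of the path in which the bonds change, and C9-S1 reaches half of its change at 59% of that stretch.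

Does an intermediate stand between the ring and the two products? In the calculation, the path has a single stage.

Last comes the height of the step. The climb from the ring to the saddle point comes out as a barrier in electronic energy above the minimum at the reactant end of the path at B3LYP-D3(BJ)/def2-SVP in the gas phase that comes to 16.6 kcal/mol. Beside it stands a barrier in electronic energy above the minimum at the reactant end of the path at ωB97M-V/def2-TZVP//B3LYP-D3(BJ)/def2-SVP in the gas phase that comes to 30.3 kcal/mol.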